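Which bonds have to be made, and which broken? In `CC(=O)OC[C:6]1([F:4])[N:7]=[N:2]1>>CC(=O)OC[C:6][F:4].[N:7]#[N:2]` the two to break are C6-N7 and C6-N2, and the list of bonds to make is empty.

The step drawn here, read from left to right, is a loss of dinitrogen from a diazirine to a carbene.

What is the reactant? It holds a three-membered ring of C6, N7 and N2, with a double bond between N7 and N2. C6 is the one carbon of the ring and carries two substituents: the fluorine F4 and a methylene group, whose oxygen links it to an acetyl group as an acetate ester.

What is new on the product side? C6 has lost both ring nitrogens and now bears two groups, F4 and the methylene group. N7 and N2 leave as one molecule of dinitrogen, in which N7-N2 is a triple bond.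

In this class one molecule passes through the saddle point; its barriers here are measured from the reactant at its lowest located minimum, at B3LYP-D3(BJ)/def2-SVP, on that level's own geometries and harmonic frequencies, the gas ideal at 1 atm, 298.15 K. From electronic to Gibbs free energy a barrier adds three changes: zero-point energy, thermal enthalpy, and entropy times minus the temperature. For this step the calculation gives 34.4 kcal/mol in electronic energy and 32.0 kcal/mol in free energy: its correction is -2.4 kcal/mol. -0.3 kcal/mol is the entropy term by itself: translation and nearly all rotation of the single molecule carry through to the saddle point unchanged. Among 106 steps of this class the correction runs from -3.0 kcal/mol to -1.3 kcal/mol in four cases of five, with -2.3 kcal/mol as its median; the step told here lies inside that range. Expect a further step's barrier in free energy to be its electronic barrier less 2.3 kcal/mol, with a margin of 1.0 kcal/mol, as in at least four of five counted steps of the class. Applied here the rule yields 32.1 kcal/mol, the calculation 32.0 kcal/mol; that leaves 0.1 kcal/mol, which is inside the margin.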